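The forecaster saw the two structures, the bonds that change, the level, the medium and the question put to it, and it saw no number of the calculation. It had no energy, no length and no charge before it.

The reaction as drawn is `CC(=O)[CH:5]=[N+:8]=[N-:4].C[C:1](C)=[CH:2]C(=O)C(F)(F)F>>CC(=O)[C@H:5]1[N:8]=[N:4][C@H:2](C(=O)C(F)(F)F)[C:1]1(C)C`. As drawn, from left to right, this step is a 1,3-dipolar cycloaddition of a diazo compound to an alkene. Partner A is `CC(=O)[CH:5]=[N+:8]=[N-:4]`, which bears N4, C5 and N8, and partner B is `C[C:1](C)=[CH:2]C(=O)C(F)(F)F`, which bears C1 and C2. In partner A, C5 carries a hydrogen and an acetyl group, and it is joined to N8, which is joined in turn to the terminal N4. The drawing gives N8 a formal positive charge and N4 a formal negative charge. In partner B, C1 carries two methyl groups, and C2 carries a hydrogen and a trifluoroacetyl group. Two bonds form, C5-C1 and N4-C2. C1-C2 drops to a single bond, and C5-N8 drops to a single bond as well. The drawn product is a five-membered ring of C5, N8, N4, C2 and C1, with a double bond between N8 and N4. Three questions arise from the drawing: how high the barrier stands, how long the two new bonds are at the transition state, and where that point lies along the path.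

The forecaster reasoned that the acetyl group on C5 and the trifluoroacetyl group on C2 would leave both partners electron-poor. It expected a poor orbital match between them, and it expected a barrier on the high side from that match. The forecaster reasoned that the two methyl groups on C1 would hinder the approach at that carbon. It expected C5-C1 to be the longer and less developed of the two new bonds at the transition state. The forecaster thought N4 would be the more electrophilic end toward C2, so N4-C2 should be the shorter bond. The forecaster concluded that hindrance at C1 and a reduced exothermicity should place the transition state central along the path.

The energies come first. The level is ωB97M-V/def2-TZVP//B3LYP-D3(BJ)/def2-SVP in the gas phase, the energies are given in free energy (low modes after Grimme, 1 atm) and a barrier is counted from the complex of the two partners, unless something else is named. The path runs in one stage. The step carries a -10.2 kcal/mol reaction energy in free energy (low modes after Grimme, 1 atm) between the minima at the two ends of the path at ωB97M-V/def2-TZVP//B3LYP-D3(BJ)/def2-SVP in the gas phase. The climb has two measures here. The first is a barrier of 13.3 kcal/mol in electronic energy above the separated molecules at B3LYP-D3(BJ)/def2-SVP in the gas phase. The second is a barrier of 26.5 kcal/mol in free energy (low modes after Grimme, 1 atm) above the complex of the two partners at ωB97M-V/def2-TZVP//B3LYP-D3(BJ)/def2-SVP in the gas phase. The blind forecast of 24.0 kcal/mol for the barrier in free energy (low modes after Grimme, 1 atm) above the complex of the two partners at ωB97M-V/def2-TZVP//B3LYP-D3(BJ)/def2-SVP in the gas phase lies 2.5 kcal/mol under the calculated value.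

The geometry comes next, with the closed ring as the yardstick. The closed ring has C5-C1 measuring 1.55 Å at the product end of the path and N4-C2 measuring 1.50 Å. The optimised structure has C5-C1 measuring 2.07 Å at the transition state. The forecast of 2.40 Å for C5-C1 is 0.33 Å longer than the calculated value. On the nitrogen side, the same structure has N4-C2 measuring 2.36 Å. The forecast of 2.20 Å for N4-C2 is 0.16 Å shorter than the calculated value.

What the partners pay to reach that geometry is the next question. The electronic distortion energy of partner A at B3LYP-D3(BJ)/def2-SVP in the gas phase, 24.0 kcal/mol, is larger than that of partner B, 15.9 kcal/mol. Against this cost stands an electronic interaction energy of -26.7 kcal/mol between the two distorted partners at the transition state at B3LYP-D3(BJ)/def2-SVP in the gas phase. On the orbitals, the gap from the HOMO of partner A to the LUMO of partner B at B3LYP-D3(BJ)/def2-SVP, 4.6 eV, is smaller than the gap from the HOMO of partner B to the LUMO of partner A at B3LYP-D3(BJ)/def2-SVP, 5.3 eV.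

Charges and bond orders remain. By bond order is meant the Wiberg bond order in the IAO basis, by charge the IAO charge, at B3LYP-D3(BJ)/def2-SVP. Between the partners, partner A has given up 0.15 e of charge at the transition state, and partner B has taken up 0.15 e of charge at the transition state. The diazo carbon appears as C5 with a charge of -0.27 e at the reactant end of the path and then as C5 with a charge of -0.16 e at the transition state. The methyl-bearing carbon appears as C1 with a charge of 0.15 e at the reactant end of the path and then as C1 with a charge of 0.09 e at the transition state.

How far have the bonds come? Within the partners, the calculation has C5-N8 with a bond order of 1.16, C1-C2 with a bond order of 1.33 and N8-N4 with a bond order of 2.34. For the new bonds, the bond order of C5-C1 at the transition state, 0.46, is larger than that of N4-C2, 0.26. C5-C1 has made 49% of its change in bond order at the transition state, and N4-C2 has made 27% of its change in bond order. The forecast that C5-C1 would be the longer and less developed new bond does not hold: it is the shorter and more developed one. On average the two forming bonds stand at 38% of their change in bond order, with a synchronicity of 0.72 at the transition state. The blind forecast that the transition state would be central does not hold: this is an early transition state.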